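How high is the barrier when one ring has to swing through the plane of its neighbour? We turn to the board and draw the pair. Case A: `c12occc1c(ncc2)Oc1c[c:4]([c:11]([cH:1]c1)-[c:3]1[n:12]([C:10](C)([CH3:9])C)nc[c:5]1[CH3:6])[CH3:7]`. Case B: `[cH:22]1cc(OC)n[c:20]([CH3:21])[c:17]1-[c:18]1[cH:13]cc(c[c:16]1[CH3:19])Oc1nccc2occc12`. In each the step is a biaryl-type turn through the plane. We start with what the two drawings share: a benzene ring, joined through an ether oxygen to a fused bicycle of a furan and a pyridine, and carrying the moving bond on the carbon opposite that oxygen. Both energies and geometries rest on OrbMol v2, which is a neural network potential. Each axis joins a benzene carbon to a ring carbon of a partner, with two flanking positions on either side. The partners are where the drawings part ways: case A carries a five-membered ring with two adjacent nitrogens, and case B carries a six-membered ring with one nitrogen and a methoxy group on the carbon beside it. These molecules differ in more than the groups beside the axis.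

We go through the first drawing atom by atom. Around C11-C3 of case A, C1 bears a hydrogen, C4 bears a methyl group, N12 bears a branched alkyl carbon and C5 bears a methyl group. Now we rotate the partner on the board until the rings share a plane, and we follow each flank. At the top C4 of case A faces N12 and C1 faces C5. At the top the twist about C11-C3 of case A comes to 2°; it is about 85° at the outset and about 85° at the finish. The torsion angle C4-C11-C3-C5 of case A measures -178° at the top. Where C4 of case A passes N12, H7···H9 closes to 1.95 Å at the top, and where C1 of case A passes C5, H1···H6 closes to 1.89 Å at the top. The bond and the angle at the axis get their own line on the board. At the outset C11-C3 of case A is 1.48 Å, at the top 1.53 Å, at the finish 1.48 Å. At the outset the angle C4-C11-C3 of case A is 120°, at the top 136°, at the finish 121°. The group with three methyl arms deserves its own look. A turn about N12-C10 of case A comes with the motion, and the torsion angle C3-N12-C10-C9 of case A measures -61° at the top. Now the energies. Numbers mean gas-phase electronic energy, counted from the starting minimum. We write a 38.3 kcal/mol barrier for case A on the board. One starting conformer of each molecule was followed. We check the far side of the path. End minus start of case A comes to 0.9 kcal/mol, and the two count as level.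

We repeat the walk on the second drawing, where both flanks of the partner are ring carbons. Around C18-C17 of case B, C16 bears a methyl group, C13 bears a hydrogen, C20 bears a methyl group and C22 bears a hydrogen. We rotate again through the plane. Going through the plane brings C16 of case B past C22 and C13 past C20. At the outset the angle between the two ring planes of case B is about 85°, at the top 0°, at the finish about 75°. At the top the torsion C16-C18-C17-C20 of case B comes to 180°. Where C16 of case B passes C22, the nearest approach is H19···H22 at 1.90 Å, and where C13 of case B passes C20, the nearest approach is H13···H21 at 1.90 Å. C18-C17 of case B is 1.49 Å at the outset, 1.51 Å at the top and 1.49 Å at the finish. The angle C13-C18-C17 of case B reads 119° at the top, against 120° at the outset and 120° at the finish. The energy line comes next, and the board now holds a saddle point 17.0 kcal/mol above the start for case B. The potential approximates ωB97M-V with def2-TZVPD. The last entry on this side of the board is the end of the path. The end of case B lies at 0.3 kcal/mol against the start, which counts as level. A single way over the top was located per molecule, and others may exist. We set the two tops side by side. Case B passes over a barrier 21.3 kcal/mol lower than that of case A.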